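The reactant end of the path holds two partners, the open chain `C#[N+][CH2-]` and the ring compound `CN(C)C(=O)C1=CCCC1`, and the whole change as drawn is `[CH:9]#[N+:7][CH2-:2].CN(C)C(=O)[C:4]1=[CH:5]CCC1>>CN(C)C(=O)[C@:4]12CCC[C@H:5]1[CH2:2][N:7]=[CH:9]2`. As drawn, from left to right, this step is a 1,3-dipolar cycloaddition of a nitrile ylide to an alkene. In the chain, C9 carries one hydrogen and is joined by a triple bond to N7, which bears the formal positive charge. N7 is also bonded to C2, a methylene end with the formal negative charge, so C9 and C2 are the two termini of the chain. The ring compound is a cyclopentene with a dimethylamide group on one alkene carbon. The double bond of that ring is C4-C5: C4 carries the amide group, C5 carries one hydrogen, and the other three ring atoms are methylene groups. Two bonds form as drawn, C9-C4 and C2-C5, so each terminus of the chain is joined to one carbon of the double bond, and C4-C5 drops to a single bond while C9-N7 drops from a triple to a double bond. The product is drawn with two five-membered rings that share one bond. C4 in it is a quaternary carbon holding the amide group, and C5 keeps its hydrogen.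

Energies and bond orders now enter. Unless something else is named, barriers are counted from the complex of the two partners and given in electronic energy, in the gas phase, at B3LYP-D3(BJ)/def2-SVP. Bond orders are Wiberg bond orders in the IAO basis. The atoms to look at are C9 with C4 and C2 with C5. In the calculation, at 1% of the stretch of the path in which the bonds change, the electronic energy at B3LYP-D3(BJ)/def2-SVP in the gas phase is 6.5 kcal/mol above the complex of the two partners, with C9-C4 at 2.75 Å (bond order 0.05), C2-C5 at 2.85 Å (0.05).

Where does the transition state lie? The transition state lies at 32% of the stretch of the path in which the bonds change. How high does it stand? The calculation gives a barrier of 11.2 kcal/mol above the complex of the two partners, in electronic energy at B3LYP-D3(BJ)/def2-SVP in the gas phase. Beside it stands a barrier of 12.1 kcal/mol above the complex of the two partners, in electronic energy at ωB97M-V/def2-TZVP//B3LYP-D3(BJ)/def2-SVP in the gas phase. How far have the forming bonds come there on average? At the transition state the two forming bonds stand, on average, at 24% of their change in bond order; under 40% counts as early and over 60% as late, so it is early; the per cent of the stretch measures something else, the place on the way. The atoms to read at that saddle point are again C9 with C4 and C2 with C5. On the computed path, at 32% of the stretch of the path in which the bonds change, the electronic energy at B3LYP-D3(BJ)/def2-SVP in the gas phase is 11.2 kcal/mol above the complex of the two partners, with C9-C4 at 2.42 Å (bond order 0.21), C2-C5 at 2.48 Å (0.25). At 32% of that stretch the path is not yet at its end: the energy there lies 72.2 kcal/mol above the minimum at the product end of the path. The calculation finds a reaction energy that comes to -61.0 kcal/mol between the minima at the two ends of the path, in electronic energy at B3LYP-D3(BJ)/def2-SVP in the gas phase.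

Which of C2-C5 and C9-C4 has come further at the transition state? At the transition state, C2-C5 and C9-C4 are about equally far along. Do the two bonds change together or one after the other? Along the path C2-C5 and C9-C4 change together. By what point has each of them made half of its change? C9-C4 has made half of its change by 54% of the stretch of the path in which the bonds change, and C2-C5 has made half of its change by 49% of that stretch. B3LYP-D3(BJ)/def2-SVP puts this step's reaction energy too high: on the same geometries ωB97M-V/def2-TZVP gives -69.1 kcal/mol.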